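`CS[C:7](=[S:9])[O:3][CH2:5][CH2:2]c1ccncc1`

The question is which bonds change in this step and what barrier the calculation gives for it. As drawn, C2 carries the pyridine ring, H2 and one further hydrogen, and its neighbour C5 carries two hydrogens and O3. O3 links C5 to C7, and C7 bears S9 through a double bond and a methylsulfanyl group through a single bond. The step as drawn is `CS[C:7](=[S:9])[O:3][CH2:5][CH2:2]c1ccncc1>>CS[C:7]([SH:9])=[O:3].c1cc([CH:2]=[CH2:5])ccn1`. The step drawn here, read from left to right, is a Chugaev elimination.

The reactant is a dithiocarbonate ester in which a chain of two carbons joins O3 to the pyridine ring. That ring is attached to C2 through its carbon para to the ring nitrogen. The atom that receives H2 is S9, which lies at the far end of the ester group from the chain. H2-C2 breaks and H2-S9 forms. C5-O3 breaks, which separates the chain from the ester group. C2-C5 rises to a double bond. O3-C7 rises to a double bond, and C7-S9 drops to a single bond. At the saddle point the reacting atoms H2, C2, C5, O3, C7 and S9 form a ring of six atoms. Two molecules result. One is a pyridine with a new vinyl group, in which C2 bears the ring and C5 is the methylene end. The other has a new carbonyl group at C7 and a new thiol group, S9 now bearing the former H2, while the methylsulfanyl group stays on C7.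

Both barriers are electronic energies in the gas phase, counted from the reactant at its lowest located minimum, on geometries from B3LYP-D3(BJ)/def2-SVP. Between B3LYP-D3(BJ)/def2-SVP and ωB97M-V/def2-TZVP this step's barrier moves by +6.2 kcal/mol: from 37.5 kcal/mol to 43.7 kcal/mol. Of its class 94 steps are computed alike: for them that move has a median of +6.1 kcal/mol, and eight of ten lie between +5.3 kcal/mol and +7.6 kcal/mol: this step lies inside that span. For a next step of this class computed alike: add the class's median to the barrier at B3LYP-D3(BJ)/def2-SVP and allow for 1.5 kcal/mol: in eight of ten or more of these steps the sum lay that near the barrier at ωB97M-V/def2-TZVP. For this step too the sum came within the allowance: 43.6 kcal/mol, 0.1 kcal/mol from its barrier at ωB97M-V/def2-TZVP; with nothing added the two barriers lie 6.2 kcal/mol apart; this step is itself among the 94 steps counted.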